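A: Start with what is drawn. The reactant is `C[C:6](=[O:1])[CH:3](O)[C:8](N)=O`. C6 is a ketone carbon that carries a methyl group and the oxygen O1. Next to it stands C3, which bears one hydrogen, a hydroxyl group and the carbamoyl carbon C8. C8 itself has an amino group and its own carbonyl oxygen.

B: And the product?

A: It is `C/[C:6](=[CH:3]\O)[O:1][C:8](N)=O`. The carbamoyl group has moved from carbon to oxygen. C8-O1 forms and C8-C3 breaks. C6-O1 drops to a single bond, and C6-C3 rises to a double bond. The hydroxyl group stays on C3.

B: Which atoms make up the ring at the transition state?

A: O1, C6, C3 and C8, a ring of four atoms.

B: What would one say from the structures alone?

A: The forecaster reasoned that C8 would attract the oxygen O1 and that the new bond would start while the old one was still in place. It expected C8 to take on a tetrahedral character, with the amide nitrogen helping to spread the charge. Only then should the bond from C8 to C3 give way. The forecaster pictured a single transition state with the bond changes staggered into two stages. It expected that transition state to lie in the middle of the path. For the barrier, the forecaster thought that the small ring would cost energy and that the nitrogen and the hydroxyl group would give some of it back.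

B: Then let us walk the path. What are the conventions?

A: For the energies, the level is B3LYP-D3(BJ)/def2-SVP in the gas phase and the energies are given in electronic energy, unless something else is named; a barrier is counted from the minimum at the reactant end of the path. For the bonds, charges are IAO charges and bond orders are Wiberg bond orders in the IAO basis.

B: Where do C8, O1 and C3 stand at the reactant end of the stretch?

A: 1% into the stretch of the path in which the bonds change, the electronic energy at B3LYP-D3(BJ)/def2-SVP in the gas phase stands at 30.8 kcal/mol above the minimum at the reactant end of the path; C8-O1 is 2.33 Å long (bond order 0.03), C8-C3 is 1.69 Å long (0.83).

B: Now the top. Where is it?

A: On the position, the transition state lies at 58% of the stretch of the path in which the bonds change. The blind forecast that the transition state would be central holds: judged by how far the bond changes have come, the transition state is central.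

B: How high is it there?

A: The calculation finds a barrier of 72.0 kcal/mol in electronic energy above the minimum at the reactant end of the path at B3LYP-D3(BJ)/def2-SVP in the gas phase. A second functional on the same geometry gives a barrier of 73.2 kcal/mol in electronic energy above the minimum at the reactant end of the path at ωB97M-V/def2-TZVP//B3LYP-D3(BJ)/def2-SVP in the gas phase.

B: And against the estimate?

A: As to the height, the blind forecast of 38.0 kcal/mol for the barrier in electronic energy above the minimum at the reactant end of the path at B3LYP-D3(BJ)/def2-SVP in the gas phase came out 34.0 kcal/mol too low.

B: What about the two bonds at C8 along the way?

A: For the new bond, C8-O1 is half changed at 62% of the stretch of the path in which the bonds change. For the old one, C8-C3 is half changed at 52% of that stretch. Concerning the sequence, the blind forecast that C8-O1 would change before C8-C3 along the path has the numbers leaning against it: they put C8-C3 ahead, though not by enough on every measure for a firm call.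

B: Does the path fall into separate parts?

A: The forecast that the path would run in two stages does not hold: along the path the bonds change in one stage.

B: Last, look at the same three atoms at the product end of the stretch.

A: 97% into the stretch of the path in which the bonds change, the electronic energy at B3LYP-D3(BJ)/def2-SVP in the gas phase stands at 39.6 kcal/mol above the minimum at the reactant end of the path; C8-O1 is 1.44 Å long (bond order 0.89), C8-C3 is 2.44 Å long (0.02).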